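Which bonds have to be made, and which have to change their order, between the labelled atoms of `O=[C:5]=[CH:4]Cl.COCC[CH:1]=[O:6]>>COCC[C@@H:1]1[C@@H:4](Cl)[C:5](=O)[O:6]1`? As drawn, from left to right, this step is a [2+2] cycloaddition of a ketene with a carbonyl compound to a beta-lactone. You have to make two bonds: C4-C1 and C5-O6. The other two changes are changes of order: C4-C5 drops to a single bond, and C1-O6 drops to a single bond. Now take the molecules one at a time, and ask what sits at each reacting atom. What is `O=[C:5]=[CH:4]Cl`? It is chloroketene. Its C5 is joined by one double bond to C4 and by another to an oxygen that carries no label. Its C4 carries a chlorine and one hydrogen. And `COCC[CH:1]=[O:6]`? It is an aldehyde. Its C1 is joined by a double bond to O6, and it also carries one hydrogen and a chain of two methylene groups that ends in a methoxy group. The ether oxygen in that chain has no label, and none of its bonds stands among the four changes. What do you get from these two? Read `COCC[C@H:1]1[O:6][C:5](=O)[C@@H:4]1Cl` and you find a four-membered ring of three carbons and one oxygen. Walk round it from C1: C4, C5, O6, and back to C1. C1 keeps its hydrogen and its chain, C4 keeps its chlorine and its hydrogen, and C5 keeps its unlabelled oxygen as a carbonyl group. C1 and C4 are both drawn with a defined configuration, which you can read from the structure. Geometries from B3LYP-D3(BJ)/def2-SVP; on them electronic energies in the gas phase, barriers from the separated molecules. -5.6 kcal/mol: by so much this step's barrier moves from B3LYP/def2-SVP, 14.8 kcal/mol, to B3LYP-D3(BJ)/def2-SVP, 9.2 kcal/mol. That move has a median of -5.8 kcal/mol in its class (357 steps computed alike) and runs from -7.6 kcal/mol to -4.4 kcal/mol in eight of ten: this step lies inside that span. A next step of this class computed alike: its barrier at B3LYP/def2-SVP plus the class's median, give or take 1.8 kcal/mol, is what to expect at B3LYP-D3(BJ)/def2-SVP: it held in eight of ten or more of these steps. On this step itself 14.8 kcal/mol with the median added gives 9.0 kcal/mol, 0.2 kcal/mol from the 9.2 kcal/mol at B3LYP-D3(BJ)/def2-SVP: within that allowance.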